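A: Take the groups around the reacting atoms in `c1(cc2ccc(OCC(=O)N(c3c(cc(c[c:8]3)S(N)(=O)=O)C)C[CH:2]=[CH2:6])c(C(c3cc(ccc3)C)=O)c2cc1)C#N>>c1(cccc(c1)C(c1c(OCC(=O)N2C[CH:2][CH2:6][c:8]3c2c(cc(S(N)(=O)=O)c3)C)ccc2c1ccc(C#N)c2)=O)C`. C8 is a ring carbon that carries the unpaired electron, and the ring carbon beside it bears the amide nitrogen. That nitrogen carries the allyl group, with C2 as its inner alkene carbon and C6 as its methylene end.

B: What does the step do with them?

A: The drawing shows an attack of an aryl radical on an allyl group that makes a six-membered ring.

B: Which bonds change?

A: C6-C8 forms and C6-C2 becomes a single bond. In the product C2 carries the unpaired electron.

B: What would one expect from the structures alone?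

A: The forecaster reasoned that an aryl radical is very reactive and that addition to a terminal alkene should have a small intrinsic barrier. It thought the tether would add a cost, because the short link through nitrogen should make the approach angle awkward. The forecaster argued that the allyl group must fold and give up favourable contacts. The forecaster expected an early transition state with the forming bond long.

B: So what are the lengths?

A: For the alkene carbons the calculation finds C6-C2 of length 1.32 Å at the path's reactant end. The saddle point shows a C6-C8 separation of 2.31 Å in the transition structure, alongside C6-C2 measuring 1.35 Å at the saddle. The guess of 2.30 Å for C6-C8 proved 0.01 Å too short.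

B: And the barrier?

A: First the convention: gas-phase electronic energy is meant, measured from the reactant-side minimum. The source of both geometries and energies is the neural network potential OrbMol v2. The ring closure has a 5.8 kcal/mol barrier. The blind forecast of 9.0 kcal/mol for the barrier turned out 3.2 kcal/mol too high. The barrier rests on one initial conformer.

B: What does the optimised product look like?

A: It has C6-C8 at 1.51 Å at the end of the path, alongside C6-C2 measuring 1.49 Å at the end of the path.

B: And the energy of the whole step?

A: The closure comes out with a reaction energy of -40.8 kcal/mol, from the first minimum to the last. The potential aims to copy ωB97M-V in def2-TZVPD.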